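Start with what is drawn. The reactant `C[C:8](C[NH:7][C:6]#N)=[O:2]` is a methyl ketone whose carbonyl carbon C8 carries a methyl group on one side and a methylene group on the other. That methylene leads to N7, which bears one hydrogen and the cyano group through C6. The product `C[C:8]1([O:2][C:6]#N)C[NH:7]1` is a three-membered ring made of C8, the methylene carbon and N7, and C8 now holds the methyl group and an oxygen, O2, that carries the cyano group. So two bonds form, N7-C8 and C6-O2. One bond, N7-C6, breaks. C8-O2 drops to a single bond. The reacting atoms O2, C8, N7 and C6 make up a ring of four atoms at the transition state.

From the structures alone, the forecaster reasoned that the carbonyl oxygen would reach for the cyano carbon as the opening move. It thought that this attack would weaken the link between the nitrogen and the cyano carbon, so that the nitrogen would then be free to swing onto the carbonyl carbon. The forecaster pictured the cleavage and the ring closure as a second phase of the same path, so the path was expected to run in two stages. The forecaster judged that trading a ketone and a cyanamide for a cyanate on a small ring should cost energy, and that the transition state should therefore look like the product. With no solvent or acid to help, the forecaster expected a demanding climb.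

Now to the calculation, with two conventions stated beforehand. On energies, barriers are counted from the minimum at the reactant end of the path; unless something else is named they are given in electronic energy, in the gas phase, at B3LYP-D3(BJ)/def2-SVP. On bonding, the bond orders are of Wiberg's kind, in the IAO basis.

Walking from the reactant end, the place to stop is the top of the hill, and the thing to look at there is how the four reacting atoms share their bonds. 56% into the stretch of the path in which the bonds change, the electronic energy at B3LYP-D3(BJ)/def2-SVP in the gas phase stands at 78.2 kcal/mol above the minimum at the reactant end of the path; N7-C8 is 1.54 Å long (bond order 0.77), C6-O2 is 1.60 Å long (0.62), N7-C6 is 1.54 Å long (0.76). As a barrier, this amounts to a 78.2 kcal/mol barrier in electronic energy above the minimum at the reactant end of the path at B3LYP-D3(BJ)/def2-SVP in the gas phase. A single-point refinement on the same geometry yields a 74.7 kcal/mol barrier in electronic energy above the minimum at the reactant end of the path at ωB97M-V/def2-TZVP//B3LYP-D3(BJ)/def2-SVP in the gas phase. On the height, the blind forecast of 42.0 kcal/mol for the barrier in electronic energy above the minimum at the reactant end of the path at B3LYP-D3(BJ)/def2-SVP in the gas phase came out 36.2 kcal/mol too low.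

Where does this summit sit among the bond changes? The blind forecast that the transition state would be late does not hold: judged by how far the bond changes have come, the transition state is central.

What can be said about the ring closure at the summit? At the transition state, N7-C8 is further along than C6-O2, and at the transition state, N7-C8 is further along than N7-C6. The forecaster's guess that the ring closure would follow the oxygen attack therefore does not hold.

Now the sequence of the oxygen attack and the cleavage. The blind forecast that C6-O2 would change before N7-C6 along the path has the numbers leaning its way: the bond orders at the transition state put C6-O2 ahead of N7-C6, though not by enough on every measure for a firm call.

Regarding the number of phases along the way, the forecast that the path would run in two stages does not hold: the path has a single stage.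

What remains is the product end, where the points of interest are the cyano group's old link to nitrogen and its new one to oxygen. 99% into the stretch of the path in which the bonds change, the electronic energy at B3LYP-D3(BJ)/def2-SVP in the gas phase stands at 47.9 kcal/mol above the minimum at the reactant end of the path; N7-C8 is 1.42 Å long (bond order 1.00), C6-O2 is 1.32 Å long (1.10), N7-C6 is 2.12 Å long (0.10).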